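I look at the ring as drawn in `C[n:1]1[n:7][c:6](-c2ccc([N+](=O)[O-])cc2)[o:8][c:9]1=O`. It has five atoms: N1, N7, C6, O8 and C9. N1 carries a methyl group. C9 carries a carbonyl oxygen. C6 carries the aryl group. The products are `C[N-:1][N+:7]#[C:6]c1ccc([N+](=O)[O-])cc1` and `O=[C:9]=[O:8]`. So C6-O8 breaks and N1-C9 breaks, and carbon dioxide leaves with C9 and O8. Now the partner, `C[n:1]1[n:7][c:6](-c2ccccc2)[o:8][c:9]1=O`. One thing differs: the group on C6, 4-nitrophenyl in one member and phenyl in the other. That group sits directly on an atom that loses a bond. The nitro group stands on the aryl ring, at the para position.

What would a forecaster make of this? The forecaster pictured O8 leaving with its bonding electrons toward the carbon dioxide fragment. It reasoned that C6 would lose electron density as the ring opened. The forecaster thought that the aryl ring would be conjugated with a developing positive centre. It argued that the nitro group would pull density away from C6 and make the departure of O8 harder. It expected the phenyl member to have the lower barrier and the 4-nitrophenyl member the higher one. It reasoned that the charge at C6 would be only partial and shared with N7, and it guessed a figure for the gap on that ground.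

Energies are given in electronic energy at ωB97M-V/def2-TZVP//B3LYP-D3(BJ)/def2-SVP in the gas phase, unless something else is named, and a barrier is counted from the minimum at the reactant end of the path. On the direction of the effect: the blind forecast that the phenyl member would have the lower barrier holds: the barrier in electronic energy above the minimum at the reactant end of the path at ωB97M-V/def2-TZVP//B3LYP-D3(BJ)/def2-SVP in the gas phase for the 4-nitrophenyl member, 62.7 kcal/mol, is higher than that for the phenyl member, 60.6 kcal/mol. The blind forecast of 1.5 kcal/mol for the gap by which the phenyl member would lie below the other, both barriers taken in electronic energy above the minimum at the reactant end of the path at ωB97M-V/def2-TZVP//B3LYP-D3(BJ)/def2-SVP in the gas phase, came out 0.6 kcal/mol too small, which counts as a hit. In the calculation, the barrier in electronic energy above the minimum at the reactant end of the path at ωB97M-V/def2-TZVP//B3LYP-D3(BJ)/def2-SVP in the gas phase of the phenyl member lies 2.1 kcal/mol below that of the 4-nitrophenyl member.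

Now I open the transition states. The aryl group stands on C6. The bond to ask about next is C6-O8. C6-O8 at the transition state of the 4-nitrophenyl member, 2.44 Å, is shorter than that bond at the transition state of the phenyl member, 2.48 Å. That leaves the other breaking bond, N1-C9. I write both lengths down for each member. The 4-nitrophenyl member has lengths of 2.44 Å for C6-O8 and 1.69 Å for N1-C9 at the transition state of the 4-nitrophenyl member. The phenyl member has lengths of 2.48 Å for C6-O8 and 1.66 Å for N1-C9 at the transition state of the phenyl member.

The bond orders are of Wiberg's kind, in the IAO basis, at B3LYP-D3(BJ)/def2-SVP. With that settled, I compare the breaking bonds across the pair. The two members are about the same in the N1-C9 distance, the mean share of their change in bond order that the two breaking bonds have made and the synchronicity, all at the transition state. Which bond runs in front inside each member? At the transition state of the 4-nitrophenyl member, N1-C9 is less advanced than C6-O8. At the transition state of the phenyl member, C6-O8 is further along than N1-C9. Where on the path does the saddle point sit? The transition state is late in both members.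

Now the end of the step. The reaction energy in electronic energy between the minima at the two ends of the path at ωB97M-V/def2-TZVP//B3LYP-D3(BJ)/def2-SVP in the gas phase for the 4-nitrophenyl member, 48.9 kcal/mol, and that for the phenyl member, 49.2 kcal/mol, are about the same. One check remains: the same two barriers on the geometry's own footing. In the calculation the 4-nitrophenyl member has a barrier for the 4-nitrophenyl member of 55.8 kcal/mol in electronic energy above the minimum at the reactant end of the path at B3LYP-D3(BJ)/def2-SVP in the gas phase. The phenyl member has a barrier for the phenyl member of 54.6 kcal/mol in electronic energy above the minimum at the reactant end of the path at B3LYP-D3(BJ)/def2-SVP in the gas phase.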